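`C/[CH:3]=[CH:8]/[CH:1]=[CH2:2].O=C/[CH:9]=[CH:7]/C(F)(F)F>>C[C@H:3]1[CH:8]=[CH:1][CH2:2][C@@H:9](C=O)[C@@H:7]1C(F)(F)F`

`CS/[CH:3]=[CH:8]/[CH:1]=[CH2:2].O=C/[CH:9]=[CH:7]/C(F)(F)F>>CS[C@@H:3]1[CH:8]=[CH:1][CH2:2][C@H:9](C=O)[C@H:7]1C(F)(F)F`

One class holds both reactions shown: taken from left to right as drawn, either one is a Diels-Alder reaction.

In both reactions the left-hand side holds the same alkene, whose double bond C9-C7 carries a formyl group on C9 and a trifluoromethyl group on C7. Its partner on that side is in each case an open chain of four carbons, with the double bonds C8-C3 and C2-C1 joined through the single bond C1-C8; C2 is a terminal methylene carbon. The right-hand side of each reaction is one molecule, a ring of six carbons in the sequence C3, C8, C1, C2, C9, C7. Two bonds form, C2-C9 and C3-C7, and they close this ring. C8-C3 drops to a single bond, as do C2-C1 and C9-C7, while C1-C8 rises to a double bond. The group changed from one member to the other is the one on C3: a methyl group in the methyl member, a methylthio group, bound through sulfur, in the methylthio member. On the left-hand side this group sits on C3, an end of the chain and an atom whose bonds change. On the right-hand side it sits on the same atom, now a ring carbon and one end of the new bond C3-C7.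

Both reaction energies are defined alike: the difference between the separate, relaxed molecules of the two sides, with the left-hand side subtracted; the four numbers rest on the structures optimised at B3LYP-D3(BJ)/def2-SVP; two reaction energies within 1.0 kcal/mol of each other are too close to call; otherwise the more negative one is named as the lower; what is compared throughout is the electronic reaction energy in the gas phase.

The methyl member's reaction energy at M06-2X/def2-TZVP amounts to -44.5 kcal/mol, the methylthio member's to -41.8 kcal/mol: the methyl member is lower in reaction energy by 2.7 kcal/mol.

At ωB97M-V/def2-TZVP, -46.6 kcal/mol is computed as the reaction energy of the methyl member, -44.8 kcal/mol as that of the methylthio member; the two differ by 1.8 kcal/mol, with the methyl member the lower.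

On paper, the methylthio member's reaction forwards and the methyl member's backwards add up to an exchange, whose energy is the methylthio member's reaction energy less the methyl member's.

On going from M06-2X/def2-TZVP to ωB97M-V/def2-TZVP the reaction energy of the methyl member shifts by -2.1 kcal/mol, the one of the methylthio member by -3.0 kcal/mol; the difference between the two changes by 0.9 kcal/mol, from +2.7 kcal/mol to +1.8 kcal/mol.

Within the class (3,579 counted pairs from 3,823 reactions), signs aside, the median is 2.6 kcal/mol for a reaction energy's shift and 0.2 kcal/mol for a difference's change, and 0.4 kcal/mol bounds the change in eight pairs out of ten; for the 2,149 pairs that can be ranked at M06-2X/def2-TZVP, the ranking at ωB97M-V/def2-TZVP is the same in 2,058, reversed in none and too close to call in 91; this pair was itself counted.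

If a further pair from the class is to be judged, take the difference as it stands at M06-2X/def2-TZVP and use that value at ωB97M-V/def2-TZVP: eight pairs out of ten stay within 0.4 kcal/mol; of the 2,149 ranked pairs the ranking survives in 2,058; the 0.2 kcal/mol of a difference compares with 2.6 kcal/mol for a reaction energy on its own: at least double; what is measured is the change of level, not the error of either level.

In this pair the difference changes by 0.9 kcal/mol, outside the rule's 0.4 kcal/mol; at M06-2X/def2-TZVP as at ωB97M-V/def2-TZVP, the lower reaction energy belongs to the methyl member.

How often such an estimate holds was counted on some computed cases of the class; for further cases it may hold less often.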